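`CC[C:2](C)([OH:3])[NH:5][C:4](C)=O`

Which groups sit on the reacting atoms? C2 carries a methyl group, an ethyl group, the hydroxyl oxygen O3 and the nitrogen N5. N5 bears one hydrogen and joins C2 to C4. C4 is the carbonyl carbon of an acetyl group, with its methyl group and its doubly bonded oxygen. The molecule is `CCC(C)(O)NC(C)=O`, an amide whose nitrogen stands on the carbon that holds the hydroxyl group, and the step as drawn is `CC[C:2](C)([OH:3])[NH:5][C:4](C)=O>>C[C:4](=O)[OH:3].[H]/[N:5]=[C:2](\C)CC`.

The steps classed with this one are steps that start from one molecule, taken from two public data sets and computed anew; they share one pattern of bonds with it: a carbon-oxygen bond forms, a carbon-nitrogen bond breaks, a carbon-oxygen bond breaks and a carbon-nitrogen single bond becomes a double bond. The class takes in which changing bonds share an atom and leaves out all else in a structure; in size the members go up to 10 non-hydrogen atoms.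

What comes out of the one molecule? Two molecules come out: acetic acid, `CC(=O)O`, and the imine of butanone, `[H]/N=C(\C)CC`.

Which bonds does that take? C2-O3 breaks and N5-C4 breaks, while C4-O3 forms as a new bond and C2-N5 rises to a double bond. All four changes fall on the same four atoms, and at the saddle point these reacting atoms form a ring of four atoms.

What does each reacting atom bear in the products? C4 now bears O3 in place of N5 and is the carboxyl carbon of the acid, with O3 as its hydroxyl oxygen. C2 is the imine carbon, and N5, the imine nitrogen, bears one hydrogen.

The two barriers told here count from the minimum at the reactant end of the path; in this class one molecule passes through the saddle point; all at B3LYP-D3(BJ)/def2-SVP, geometries and harmonic frequencies too, as an ideal gas at 298.15 K and 1 atm. A free energy of activation holds more than the electronic barrier: the changes in zero-point energy and thermal enthalpy, and the entropy change times minus the temperature. For this step the calculation gives 55.7 kcal/mol in electronic energy and 53.9 kcal/mol in free energy: its correction is -1.8 kcal/mol. Over 134 counted steps of the class: a median correction of -2.9 kcal/mol, -4.4 kcal/mol to -1.5 kcal/mol for four in five; this step's correction lies inside that range. On a further step of the class take 2.9 kcal/mol off the electronic barrier and keep a margin of 1.5 kcal/mol: that held in at least four of five counted steps. Applied here the rule yields 52.8 kcal/mol, the calculation 53.9 kcal/mol; that leaves 1.1 kcal/mol, which is inside the margin.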